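Bonds to make and break in `CCC(=O)[C:5]1=[C:2](OC)[CH2:1][S:9](=O)(=O)[CH2:3]1>>CCC(=O)[C:5]([C:2](OC)=[CH2:1])=[CH2:3].O=[S:9]=O`: C1-S9 breaks, C3-S9 breaks, and no bond forms between atoms that stand apart in the reactant. Three other bonds change order as drawn: C1-C2 rises to a double bond, C5-C3 rises to a double bond, and C2-C5 drops to a single bond.

Reading the reactant: it is a ring of five atoms, running S9, C1, C2, C5, C3 and closing at S9. S9 is a sulfone sulfur, with two doubly bonded oxygens and with C1 and C3 as its carbon neighbours. C1 and C3 are both methylene carbons. The one double bond in the ring is C2-C5. C2 carries a methoxy group, and C5 carries a propanoyl group, a ketone whose carbonyl carbon is bonded straight to C5.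

Now redraw. Take away C1-S9 and C3-S9, and S9 leaves with its two oxygens as sulfur dioxide. C1 and C3 are each short of a bond at that point, and the double bond between C2 and C5 lies between them. Moving it outward gives a double bond from C1 to C2 and one from C5 to C3, with a single bond joining C2 and C5. The ring is gone, and the four carbons make an open diene with C1 and C3 as its methylene ends, each with its two hydrogens. Both substituents are on the inner carbons. One molecule goes in and two come out. Sulfur goes from four bonded neighbours to two. How high is the saddle point between the ring and this pair of products?

Each number in a solvent rests on single points at the gas-phase geometries, in electronic energy at B3LYP-D3(BJ)/def2-SVP, and is set against the gas phase; the barrier is counted from the minimum at the reactant end of the path; up to 0.5 kcal/mol counts as about the same. For this step, the calculation gives a barrier of 18.6 kcal/mol in the gas phase. For acetonitrile, the conductor-like model raises the barrier by 1.9 kcal/mol; SMD raises it by 1.9 kcal/mol. C5 bears the propanoyl group on both sides of the arrow, and C2 bears the methoxy group on both sides. For toluene, the conductor-like model raises the barrier by 1.1 kcal/mol; SMD raises it by 1.0 kcal/mol. In the conductor-like model the barrier comes out 0.8 kcal/mol higher in acetonitrile than in toluene. By charge is meant the IAO charge. The labelled atoms are C1, C2, C3, C5 and S9 of the ring as drawn: at them C1-S9 and C3-S9 break, C1-C2 and C5-C3 each rise to a double bond, and C2-C5 drops to a single bond. The labelled atoms bear 0.63 e less charge, whatever its sign, at the transition state than at the reactant end of the path. Take 100 steps computed alike whose labelled atoms bear over 0.10 e less charge, signs aside, at the transition state: acetonitrile in the conductor-like model lowers the barrier in 31 of them, leaves it about the same in 36 and raises it in 33; this step is among the 33 with the higher barrier; in SMD acetonitrile raises this step's barrier. B3LYP-D3(BJ)/def2-SVP puts this step's gas-phase barrier too low: on the same geometries ωB97M-V/def2-TZVP gives 31.9 kcal/mol.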